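I start with what is drawn: `Cc1ccc([N+:7](=[CH2:3])[CH-:5]/[CH:9]=[CH:4]/C)cc1>>Cc1ccc([N:7]2[CH2:3][C@@H:4](C)[CH:9]=[CH:5]2)cc1`. A benzene ring with a methyl group sits on N7. N7 carries the positive charge. C3 is a methylene end, doubly bonded to N7. C5 carries the negative charge and is bonded to N7 and to C9. C9 is doubly bonded to C4, and C4 bears a methyl group. The product holds a five-membered ring. C3-C4 forms. N7-C3 drops to a single bond. C9-C4 drops to a single bond. C5-C9 rises to a double bond.

The step drawn here, read from left to right, is a 1,5-electrocyclisation of a C-vinyl azomethine ylide.

How high is the barrier? And which number do I mean when I say that? One saddle point can carry several. What does the kind of energy do to it? What does the level do? What does the medium do?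

I need a convention now. What follows is electronic energy at ωB97M-V/def2-TZVP on geometries from B3LYP-D3(BJ)/def2-SVP in the gas phase, with each barrier counted from the reactant at its lowest located minimum, wherever nothing else is named. For this step the calculation finds a 7.8 kcal/mol barrier in electronic energy above the reactant at its lowest located minimum at ωB97M-V/def2-TZVP//B3LYP-D3(BJ)/def2-SVP in the gas phase.

I take the kinds of energy one at a time. Zero-point energy comes in, and I write down an 8.1 kcal/mol barrier in electronic energy with zero-point energy above the reactant at its lowest located minimum at ωB97M-V/def2-TZVP//B3LYP-D3(BJ)/def2-SVP in the gas phase. I check that move on the geometry's own level too, and going from electronic energy to electronic energy with zero-point energy at B3LYP-D3(BJ)/def2-SVP in the gas phase moves the barrier, counted from the reactant at its lowest located minimum, by 0.3 kcal/mol: the two values count as about the same. Enthalpy is next, with a 7.5 kcal/mol barrier in enthalpy above the reactant at its lowest located minimum at ωB97M-V/def2-TZVP//B3LYP-D3(BJ)/def2-SVP in the gas phase. Then going from electronic energy to enthalpy at B3LYP-D3(BJ)/def2-SVP in the gas phase moves the barrier, counted from the reactant at its lowest located minimum, by 0.3 kcal/mol: the two values count as about the same.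

Now free energy. The free energy of activation is the difference in free energy between the transition state and the reactant, and it is the quantity that enters the rate constant. I write down an 8.5 kcal/mol barrier in free energy (harmonic, 1 atm) above the reactant at its lowest located minimum at ωB97M-V/def2-TZVP//B3LYP-D3(BJ)/def2-SVP in the gas phase. I run the same check, and going from electronic energy to free energy (harmonic, 1 atm) at B3LYP-D3(BJ)/def2-SVP in the gas phase moves the barrier, counted from the reactant at its lowest located minimum, by 0.7 kcal/mol: the two values count as about the same. I change the treatment of low modes and get an 8.5 kcal/mol barrier in free energy (low modes after Grimme, 1 atm) above the reactant at its lowest located minimum at ωB97M-V/def2-TZVP//B3LYP-D3(BJ)/def2-SVP in the gas phase. I switch the standard state and get an 8.5 kcal/mol barrier in free energy (harmonic, 1 M) above the reactant at its lowest located minimum at ωB97M-V/def2-TZVP//B3LYP-D3(BJ)/def2-SVP in the gas phase. Both changes at once leave me with an 8.5 kcal/mol barrier in free energy (low modes after Grimme, 1 M) above the reactant at its lowest located minimum at ωB97M-V/def2-TZVP//B3LYP-D3(BJ)/def2-SVP in the gas phase.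

Next I hold the geometries and change the level. With the saddle point and the minima on both sides kept as optimised at B3LYP-D3(BJ)/def2-SVP, the barrier in electronic energy above the reactant at its lowest located minimum in the gas phase comes to 9.4 kcal/mol at B3LYP-D3(BJ)/def2-SVP, 9.6 kcal/mol at M06-2X/def2-TZVP, 8.5 kcal/mol at PBE0-D3(BJ)/def2-SVP and 7.8 kcal/mol at ωB97M-V/def2-TZVP. I take the two other levels singly. Going from B3LYP-D3(BJ)/def2-SVP to M06-2X/def2-TZVP//B3LYP-D3(BJ)/def2-SVP, in electronic energy in the gas phase, moves the barrier, counted from the reactant at its lowest located minimum, by 0.2 kcal/mol: the two values count as about the same. Then going from B3LYP-D3(BJ)/def2-SVP to PBE0-D3(BJ)/def2-SVP//B3LYP-D3(BJ)/def2-SVP, in electronic energy in the gas phase, moves the barrier, counted from the reactant at its lowest located minimum, by 0.9 kcal/mol: the two values count as about the same.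

The medium comes last. I go through the continuum models in turn. At B3LYP-D3(BJ)/def2-SVP, in electronic energy, a conductor-like polarizable continuum model of acetonitrile in place of the gas phase moves the barrier, counted from the reactant at its lowest located minimum, by 0.1 kcal/mol: the two values count as about the same. Next, at B3LYP-D3(BJ)/def2-SVP, in electronic energy, the SMD (solvation model based on density) continuum model of acetonitrile in place of the gas phase moves the barrier, counted from the reactant at its lowest located minimum, by 0.5 kcal/mol: the two values count as about the same. Then at B3LYP-D3(BJ)/def2-SVP, in electronic energy, a conductor-like polarizable continuum model of toluene in place of the gas phase moves the barrier, counted from the reactant at its lowest located minimum, by 0.1 kcal/mol: the two values count as about the same. Finally, at B3LYP-D3(BJ)/def2-SVP, in electronic energy, the SMD (solvation model based on density) continuum model of toluene in place of the gas phase moves the barrier, counted from the reactant at its lowest located minimum, by 0.1 kcal/mol: the two values count as about the same.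

Where does the step lead? It shows a reaction energy of -41.3 kcal/mol in electronic energy between the minima at the two ends of the path at B3LYP-D3(BJ)/def2-SVP in the gas phase. It shows a reaction energy of -47.3 kcal/mol in electronic energy between the minima at the two ends of the path at ωB97M-V/def2-TZVP//B3LYP-D3(BJ)/def2-SVP in the gas phase.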